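What the forecaster had: the structures, the bonds that change, the level and the medium. What it lacked: every number of the calculation, so no energy, no length and no charge. The step it looked at is `C/[N:5]=[C:6](\O)[C:8](=O)[NH:9]O>>C[N:5]1[C:8](=O)[C:6]1(O)[NH:9]O`.

Reading the drawing: N5 carries a methyl group and is double-bonded to C6. C6 bears a hydroxyl group and is joined to C8, the carbonyl carbon. C8 also holds N9, which carries its own hydroxyl group. On the right-hand side, N5, C6 and C8 make up a three-membered ring, the carbonyl oxygen is still on C8, and N9 now sits on C6 beside the hydroxyl group. So N9-C6 forms, C8-N5 forms and closes the ring, N9-C8 breaks, and C6-N5 drops to a single bond.

The forecast ran like this. The forecaster reasoned that a product with a three-membered ring should lie above the reactant in energy. The forecaster concluded that the transition state should therefore look like the product. It expected C8-N5 largely formed, N9-C6 advanced and N9-C8 stretched. The forecaster pictured N9 bridging C6 and C8 and expected N9-C6 to be somewhat shorter than N9-C8. The bridge would give N9 poor overlap with both carbons, and closing the ring at C8 would add to the cost. The forecaster argued that breaking N9-C8, reorganising the pi system and building the ring in one motion should all land in the barrier.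

Now the energies. The level is B3LYP-D3(BJ)/def2-SVP in the gas phase and the energies are given in electronic energy, unless something else is named; a barrier is counted from the minimum at the reactant end of the path. The end point comes first: the step carries a reaction energy of 35.1 kcal/mol in electronic energy between the minima at the two ends of the path at B3LYP-D3(BJ)/def2-SVP in the gas phase.

Then the height of the climb. On the same structures the calculation gives an 85.5 kcal/mol barrier in electronic energy above the minimum at the reactant end of the path at M06-2X/def2-TZVP//B3LYP-D3(BJ)/def2-SVP in the gas phase. Next comes an 84.5 kcal/mol barrier in electronic energy above the minimum at the reactant end of the path at ωB97M-V/def2-TZVP//B3LYP-D3(BJ)/def2-SVP in the gas phase. Last comes an 88.0 kcal/mol barrier in electronic energy above the minimum at the reactant end of the path at B3LYP-D3(BJ)/def2-SVP in the gas phase. The blind forecast of 65.0 kcal/mol for the barrier in electronic energy above the minimum at the reactant end of the path at B3LYP-D3(BJ)/def2-SVP in the gas phase was 23.0 kcal/mol too low.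

On to the geometry, bond by bond. The new bond on C6 settles at an N9-C6 distance of 1.43 Å at the product end of the path. On the way there, the optimised structure has an N9-C6 distance of 1.66 Å at the transition state. The forecast of 1.80 Å for N9-C6 was 0.14 Å too long, which counts as a hit.

The bond that breaks sets out from an N9-C8 distance of 1.35 Å at the reactant end of the path. The next stop is an N9-C8 distance of 1.84 Å at the transition state. The forecast of 2.00 Å for N9-C8 was 0.16 Å too long.

What about the ring bond? The calculation has a C8-N5 distance of 2.23 Å, and the finished ring has a C8-N5 distance of 1.35 Å at the product end of the path.

Lengths alone leave the electrons out, so bond orders and charges come next. Bond orders are Wiberg bond orders in the IAO basis and charges are IAO charges. The computed values are N9-C6 with a bond order of 0.61 at the transition state, N9-C8 with a bond order of 0.44 and C8-N5 with a bond order of 0.21. The drawn double bond stands as C6-N5 with a bond order of 1.40. For the nitrogen of the ring closure, the calculation pairs -0.32 e on N5 at the reactant end of the path with -0.47 e on N5 at the transition state. Its carbon partner carries 0.36 e on C8 at the reactant end of the path, then 0.45 e on C8 at the transition state.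

How far has each bond come? N9-C6 stands at 60% of its change in bond order. N9-C8 stands at 66% of its change in bond order. C8-N5 stands at 17% of its change in bond order. That is less far along than the largely formed bond the forecaster expected. At the transition state, N9-C6 is further along than C8-N5, and at the transition state, N9-C8 is further along than C8-N5. On the course of the path, the path runs in one stage. The step has a synchronicity of 0.68 at the transition state. On average the three forming and breaking bonds stand at 48% of their change in bond order at the transition state.

So where on the path does the saddle point sit? The blind forecast that the transition state would be late does not hold: the saddle point is central.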